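Let's begin at the reactant end of the path, where no bond has started to change, and read the structures with me. Here is the step as drawn, with labels on the reacting atoms: `CO/[CH:2]=[CH:1]/[CH:5]=[CH:8]/CCC[CH:6]=[CH2:9]>>CO[C@@H:2]1[CH2:9][C@@H:6]2CCC[C@@H:8]2[CH:5]=[CH:1]1`. As drawn, from left to right, this step is an intramolecular Diels-Alder reaction.

Take the left-hand side. You have an open chain. A methoxy group sits on C2. C2 is double-bonded to C1, C1 is singly bonded to C5, and C5 is double-bonded to C8. From C8 a tether of three methylene groups runs to C6, and C6 is double-bonded to C9, a methylene end.

Now compare the right-hand side. Two bonds are new: C8-C6 forms and C2-C9 forms. C5-C1 rises to a double bond. C8-C5 drops to a single bond, C1-C2 drops to a single bond, and C6-C9 drops to a single bond. The drawn product holds a six-membered ring fused to a five-membered ring, and the methoxy group stays on its carbon. The two rings meet at C8-C6, and at the saddle point the ring fusion is cis.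

Two conventions for what comes next. Unless something else is named, barriers are counted from the minimum at the reactant end of the path and given in electronic energy, in the gas phase, at B3LYP-D3(BJ)/def2-SVP. By bond order is meant the Wiberg bond order in the IAO basis.

Keep your eye on C8-C6 and C2-C9. 3% of the way along the stretch of the path in which the bonds change, the electronic energy at B3LYP-D3(BJ)/def2-SVP in the gas phase lies 9.3 kcal/mol above the minimum at the reactant end of the path; C8-C6 measures 2.67 Å (bond order 0.05), C2-C9 measures 2.62 Å (0.06).

How high is the climb? The calculation gives a 20.6 kcal/mol barrier in electronic energy above the minimum at the reactant end of the path at B3LYP-D3(BJ)/def2-SVP in the gas phase. Beside it stands a 25.2 kcal/mol barrier in electronic energy above the minimum at the reactant end of the path at ωB97M-V/def2-TZVP//B3LYP-D3(BJ)/def2-SVP in the gas phase.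

Where does the transition state lie? The transition state lies at 47% of the stretch of the path in which the bonds change.

And how far have C8-C6 and C2-C9 come there, judged by their bond orders? Early or late is judged here by the bond orders: on average the two forming bonds have come 38% of their way at the transition state (early under 40%, late over 60%), which makes it early; the place on the way, in per cent of the stretch, is a second measure.

The path runs in one stage.

Do C8-C6 and C2-C9 change together or one after the other? Along the path C2-C9 and C8-C6 change together.

Which of the two has come further at the transition state? At the transition state, C2-C9 and C8-C6 are about equally far along.

At which point of the stretch does each reach the middle of its change? C8-C6 reaches half of its change at 54% of the stretch of the path in which the bonds change, and C2-C9 reaches half of its change at 54% of that stretch.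

Look again at C8-C6 and C2-C9. 100% of the way along the stretch of the path in which the bonds change, the electronic energy at B3LYP-D3(BJ)/def2-SVP in the gas phase lies 17.5 kcal/mol below the minimum at the reactant end of the path; C8-C6 measures 1.66 Å (bond order 0.93), C2-C9 measures 1.63 Å (0.93).

At 100% of that stretch the path is not yet at its end: the energy there lies 13.6 kcal/mol above the minimum at the product end of the path. The calculation puts the step at a reaction energy of -31.1 kcal/mol in electronic energy between the minima at the two ends of the path at B3LYP-D3(BJ)/def2-SVP in the gas phase.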